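What could the forecaster see? Only the drawn structures, the list of bonds that change, and the question. No length, no energy, no bond order. I put myself in the same seat and look.

The reactant is `[H]/N=[C:4](/C)[O:7][CH2:1][CH3:3]`. O7 ties C4 to C1, and C1 carries the methyl carbon C3. The products are `[O:7]=[CH2:1]` and `C[C:4](=N)[CH3:3]`. I go through the bonds one at a time. C3-C4 forms. C1-C3 breaks. C4-O7 breaks. C1-O7 rises to a double bond. The four reacting atoms C3, C1, O7 and C4 make a ring of four atoms at the transition state. That much is plain reading.

Now the forecast. The forecaster reasoned that a saturated methyl group has to bridge two carbons with poor overlap. It reasoned that the migrating group has no lone pair and no pi system to help. It argued that two strong sigma bonds are being cut, and that only part of the payback from the new carbon-carbon bond and the emerging carbonyl group would have arrived at the top. The forecaster thought that the conjugation between the oxygen lone pair and the carbon-nitrogen double bond would be given up as well, which should add to the cost. The barrier was expected to be very high. For the geometry, the forecaster expected C4-O7 to be strongly stretched, with the oxygen close to carbonyl character. It expected C1-C3 to be considerably stretched too, as the methyl group would swing towards C4. The forecaster concluded that a transition state with both breaking bonds so extended would look like the products, and it guessed a late one.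

I leave that there and open the calculation.

Bond orders (Wiberg, IAO basis) and IAO charges are ours, at B3LYP-D3(BJ)/def2-SVP on the geometries of the RGD1 data set. The saddle point and the energies are that set's own: electronic energies at B3LYP-D3/TZVP in the gas phase, each side as the set optimised it, each molecule on its own. The set assigned the saddle point to this reaction with a trained classifier, and it reports no path followed from it at a DFT level.

I take the breaking carbon-carbon bond at once. The optimised saddle point has C1-C3 measuring 2.02 Å at the transition state. On this length, the forecast of 2.05 Å for C1-C3 was 0.03 Å too long, which counts as a hit.

Next the carbon-oxygen bond that is lost. The same geometry shows C4-O7 measuring 2.10 Å. The forecast of 2.00 Å for C4-O7 was 0.10 Å too short, which counts as a hit.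

The new bond completes the ring. I find C3-C4 measuring 2.23 Å, with a bond order of 0.29 for C3-C4. Beside it stands the growing carbonyl bond, with a bond order of 1.41 for C1-O7.

How far has each bond come? For the two breaking bonds: C4-O7 has made 78% of its change in bond order, and C1-C3 has made 53% of its change in bond order. For the forming one, C3-C4 has made 29% of its change in bond order. I note the average as well: the three forming and breaking bonds have made 53% of their change in bond order on average. As to where the saddle point lies, the blind forecast that the transition state would be late does not hold: this is a central transition state.

Now the energies. The calculation gives a reaction energy that comes to 20.3 kcal/mol. For the way back there is a reverse barrier above the separate products that comes to 78.9 kcal/mol. The forward climb comes out as a barrier above the reactant that comes to 99.3 kcal/mol. Against that number, the blind forecast of 92.0 kcal/mol for the barrier was 7.3 kcal/mol too low.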